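Look at the groups on the reacting atoms first: `C/[N:5]=[N+:1](\C)[N-:6]c1cccc(F)c1.C[C:4]#[CH:3]>>C[N:5]1[N:1](C)[N:6](c2cccc(F)c2)[C:4](C)=[CH:3]1`. On the left you have a chain of three nitrogens, N5, N1 and N6. N5 carries a methyl group and is drawn with a double bond to N1. N1, the middle atom, carries a second methyl group and the formal positive charge. N6 carries the formal negative charge and a phenyl ring with fluorine at a meta position. And the other partner? It is `[CH:3]#[C:4]C`, whose triple bond joins C3, which bears a hydrogen, to C4, which bears a methyl group.

Now look at the ends. N5 and N6 are the two ends of the chain, and C3 and C4 are the two ends of the triple bond, so each chain end has one carbon to meet. Which nitrogen meets which carbon? You can read it off the product, `C[C:4]1=[CH:3][N:5](C)[N:1](C)[N:6]1c1cccc(F)c1`: N5, with its methyl group, is bonded to C3, and N6, with the aryl ring, is bonded to C4. The nitrogen with the aryl ring and the carbon with the methyl group are therefore neighbours in the product.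

How many bonds change, and how? N5-C3 forms and N6-C4 forms, both in the same step. C3-C4 drops to a double bond, and N5-N1 drops to a single bond. No hydrogen moves: C3 keeps its hydrogen and C4 keeps its methyl group. What becomes of the formal charges? The product is drawn with none, and each of its three nitrogens has three single bonds. Walk round the product's ring and you meet five atoms: N5, N1, N6, C4 and C3. The chain brings three of them and the alkyne brings two. At the saddle point, the reacting atoms form a ring of five atoms.

How high is that saddle point, then?

Energies are electronic, at B3LYP-D3(BJ)/def2-SVP; the barrier is counted from the complex of the two partners; each number in a solvent rests on single points at the gas-phase geometries and is set against the gas phase; 0.5 kcal/mol or less counts as about the same. For this ring closure the calculation finds a barrier of 21.8 kcal/mol in the gas phase. In acetonitrile the conductor-like model raises the barrier by 0.7 kcal/mol and SMD raises it by 0.4 kcal/mol: the second counts as about the same as in the gas phase. In toluene the conductor-like model raises the barrier by 0.4 kcal/mol and SMD leaves it unchanged to the tenth of a kcal/mol: both count as about the same as in the gas phase. In the conductor-like model the barrier comes out about the same in acetonitrile and in toluene: 0.3 kcal/mol apart. Charges are IAO charges. The labelled atoms are the three chain nitrogens N5, N1 and N6 and the two alkyne carbons C3 and C4; at them N5-C3 forms, N6-C4 forms, N5-N1 drops to a single bond and C3-C4 drops to a double bond. Signs aside, the labelled atoms bear 0.23 e less charge at the transition state than at the reactant end of the path. Of every 100 steps computed alike whose labelled atoms bear over 0.10 e less charge, signs aside, at the transition state, acetonitrile in the conductor-like model lowers the barrier in 31, leaves it about the same in 35 and raises it in 34: this step is one of the 34 with the higher barrier; in SMD acetonitrile leaves this step's barrier about the same.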